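`CC/[C:6]([C:7](C)=[O:4])=[C:5](\C)[CH3:2]`

H2-O4 has to be made and H2-C2 has to be broken in `CC/[C:6]([C:7](C)=[O:4])=[C:5](\C)[CH3:2]>>CC/[C:6](=[C:7](\C)[OH:4])[C:5](C)=[CH2:2]`. H2 starts on the methyl carbon C2, which is bonded to C5, and O4 is the carbonyl oxygen on C7. C5 and C7 are both bonded to C6, so the hydrogen passes from one end of a chain of atoms to the other: C2, C5, C6, C7, O4.

What becomes of the bonds along that chain? C2-C5 rises to a double bond, C6-C7 rises to a double bond, C5-C6 drops to a single bond, and C7-O4 drops to a single bond. The product holds a hydroxyl group on C7 where the reactant has its carbonyl group. The step drawn here, read from left to right, is a [1,5] sigmatropic shift of hydrogen from a methyl group, cis to the carbonyl group, to the oxygen of an enone or enal, giving a dienol.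

Which structures carry the energies? The saddle point and the minima on both sides were optimised at B3LYP-D3(BJ)/def2-SVP, and every other level here is a single point on those structures. Unless the sentence names something else, read every energy as electronic energy at B3LYP-D3(BJ)/def2-SVP in the gas phase and every barrier as measured from the reactant at its lowest located minimum.

How high is the barrier at the level of the geometry? The step has a 27.1 kcal/mol barrier at B3LYP-D3(BJ)/def2-SVP in the gas phase, in electronic energy, above the reactant at its lowest located minimum.

How high is it at the other levels? The level with the same functional and another basis set gives a 30.8 kcal/mol barrier at B3LYP-D3(BJ)/6-31G(d)//B3LYP-D3(BJ)/def2-SVP in the gas phase, in electronic energy, above the reactant at its lowest located minimum. Then come the two levels that share a basis set of their own, one functional after the other. The first of them gives a 29.9 kcal/mol barrier at M06-2X/def2-TZVP//B3LYP-D3(BJ)/def2-SVP in the gas phase, in electronic energy, above the reactant at its lowest located minimum. The second gives a 30.0 kcal/mol barrier at ωB97X-D/def2-TZVP//B3LYP-D3(BJ)/def2-SVP in the gas phase, in electronic energy, above the reactant at its lowest located minimum.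

How does the product stand against the reactant? The step carries a 10.4 kcal/mol reaction energy at B3LYP-D3(BJ)/def2-SVP in the gas phase, in electronic energy, between the reactant and the product, each at its lowest located minimum. Next to it stands a 14.3 kcal/mol reaction energy at B3LYP-D3(BJ)/6-31G(d)//B3LYP-D3(BJ)/def2-SVP in the gas phase, in electronic energy, between the reactant and the product, each at its lowest located minimum. Then comes a 7.7 kcal/mol reaction energy at M06-2X/def2-TZVP//B3LYP-D3(BJ)/def2-SVP in the gas phase, in electronic energy, between the reactant and the product, each at its lowest located minimum. The last entry is a 10.0 kcal/mol reaction energy at ωB97X-D/def2-TZVP//B3LYP-D3(BJ)/def2-SVP in the gas phase, in electronic energy, between the reactant and the product, each at its lowest located minimum.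

How far does the barrier at each of these levels stand from the barrier at the level of the geometry? In electronic energy in the gas phase, the change from B3LYP-D3(BJ)/def2-SVP to B3LYP-D3(BJ)/6-31G(d)//B3LYP-D3(BJ)/def2-SVP raises the barrier, counted from the reactant at its lowest located minimum, by 3.7 kcal/mol. For the next level, in electronic energy in the gas phase, the change from B3LYP-D3(BJ)/def2-SVP to M06-2X/def2-TZVP//B3LYP-D3(BJ)/def2-SVP raises the barrier, counted from the reactant at its lowest located minimum, by 2.8 kcal/mol. For the last one, in electronic energy in the gas phase, the change from B3LYP-D3(BJ)/def2-SVP to ωB97X-D/def2-TZVP//B3LYP-D3(BJ)/def2-SVP raises the barrier, counted from the reactant at its lowest located minimum, by 2.9 kcal/mol.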